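One reactant, `CC(C)(C)[C:7]#[N+:5][CH2-:4]`, carries a tert-butyl group on C7; C7 is triple-bonded to N5, which bears a positive formal charge, and N5 is joined to C4, a methylene end with a negative formal charge. The other reactant, `CO[C:3]#[CH:1]`, has a methoxy group, bound through oxygen, on C3, while its partner in the triple bond, C1, bears a hydrogen. The step as drawn is `CC(C)(C)[C:7]#[N+:5][CH2-:4].CO[C:3]#[CH:1]>>CO[C:3]1=[CH:1][CH2:4][N:5]=[C:7]1C(C)(C)C`. The step drawn here, read from left to right, is a 1,3-dipolar cycloaddition of a nitrile ylide to an alkyne. Two bonds form, C7-C3 and C4-C1, and they close a five-membered ring through C3, C1, C4, N5 and C7. In that ring the methoxy group stands on C3 and the tert-butyl group on the neighbouring C7, and C3-C1 and C7-N5, triple bonds on the left of the arrow, are drawn as double bonds.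

Nothing in the drawing gives the height of the barrier between the two sides. How high does it come out at the level where the structures were located? What does each further level give for the same saddle point, and what for the reaction energy? The saddle point and the minima on both sides were optimised at B3LYP-D3(BJ)/def2-SVP; each further level below is a single point on those geometries. The discussion concerns these levels and this saddle point alone, and it passes no verdict on any of them.

The level is B3LYP-D3(BJ)/def2-SVP in the gas phase, the energies are given in electronic energy and a barrier is counted from the separated molecules, unless something else is named. The step has a barrier of 2.6 kcal/mol above the separated molecules, in electronic energy at B3LYP-D3(BJ)/def2-SVP in the gas phase. Between its two ends the calculation places a -103.6 kcal/mol reaction energy between the separate, relaxed molecules of the two sides, in electronic energy at B3LYP-D3(BJ)/def2-SVP in the gas phase.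

Take first a change of basis set alone. The same saddle point now carries a barrier of 4.9 kcal/mol above the separated molecules, in electronic energy at B3LYP-D3(BJ)/def2-TZVP//B3LYP-D3(BJ)/def2-SVP in the gas phase. For the two sides of the step, the calculation returns a -97.0 kcal/mol reaction energy between the separate, relaxed molecules of the two sides, in electronic energy at B3LYP-D3(BJ)/def2-TZVP//B3LYP-D3(BJ)/def2-SVP in the gas phase. In electronic energy in the gas phase, the change from B3LYP-D3(BJ)/def2-SVP to B3LYP-D3(BJ)/def2-TZVP//B3LYP-D3(BJ)/def2-SVP raises the barrier, counted from the separated molecules, by 2.3 kcal/mol.

Two further levels differ from the geometry's own in both functional and basis set. The first of them assigns the saddle point a barrier of 6.2 kcal/mol above the separated molecules, in electronic energy at M06-2X/def2-TZVP//B3LYP-D3(BJ)/def2-SVP in the gas phase. Beside this barrier stands a -101.4 kcal/mol reaction energy between the separate, relaxed molecules of the two sides, in electronic energy at M06-2X/def2-TZVP//B3LYP-D3(BJ)/def2-SVP in the gas phase. In electronic energy in the gas phase, the change from B3LYP-D3(BJ)/def2-SVP to M06-2X/def2-TZVP//B3LYP-D3(BJ)/def2-SVP raises the barrier, counted from the separated molecules, by 3.6 kcal/mol.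

The last level gives the saddle point a barrier of 6.1 kcal/mol above the separated molecules, in electronic energy at ωB97X-D/6-311+G(d,p)//B3LYP-D3(BJ)/def2-SVP in the gas phase. Beside it stands a -106.7 kcal/mol reaction energy between the separate, relaxed molecules of the two sides, in electronic energy at ωB97X-D/6-311+G(d,p)//B3LYP-D3(BJ)/def2-SVP in the gas phase. In electronic energy in the gas phase, the change from B3LYP-D3(BJ)/def2-SVP to ωB97X-D/6-311+G(d,p)//B3LYP-D3(BJ)/def2-SVP raises the barrier, counted from the separated molecules, by 3.5 kcal/mol.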